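The groups on the reacting atoms can be read straight off the drawing: `Fc1ccccc1[C:1]#[N+:7][S-:4].CC(C)(C)[C:6]#[CH:8]>>CC(C)(C)[c:6]1[s:4][n:7][c:1](-c2ccccc2F)[cH:8]1`. On the left stands `Fc1ccccc1[C:1]#[N+:7][S-:4]`. Its chain runs from the aryl ring through C1 and N7 to S4. C1 carries that ring, a fluorophenyl group whose fluorine sits on the ring carbon next to the one bonded to C1. N7 carries no group of its own and bears the formal plus charge. S4 stands at the end of the chain, bears the formal minus charge and has no substituent. The second partner is `[CH:8]#[C:6]C(C)(C)C`, an alkyne with two different ends. C6 carries a tert-butyl group, a carbon with three methyl groups on it, and C8 carries a plain hydrogen.

As drawn, from left to right, this step is a 1,3-dipolar cycloaddition of a nitrile sulfide to an alkyne.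

Now the bookkeeping. Nothing leaves: every atom of both partners ends up in `CC(C)(C)[c:6]1[cH:8][c:1](-c2ccccc2F)[n:7][s:4]1`. That product is a five-membered ring with one sulfur, one nitrogen and three carbons. Two bonds form, C1-C8 and S4-C6. C1 and S4 are the two ends of the chain, and the two alkyne carbons bridge them, so a ring closes. Walking round the product, the ring runs S4, N7, C1, C8, C6 and back to S4.

C1-N7 is drawn as a triple bond in the nitrile sulfide, and C8-C6 is drawn as a triple bond in the alkyne. In the product both stand as ring bonds. The drawing also fixes the pairing of the ends: the carbon with the tert-butyl group goes to sulfur, and the carbon with the hydrogen goes to the carbon with the aryl ring. Every substituent stays on the atom it started on. In the product, then, the tert-butyl group sits on C6 next to S4, the fluorophenyl group sits on C1 next to N7, and the hydrogen sits on C8 between C1 and C6. How far along the path from the complex to this ring does the saddle point of the step lie?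

Counted from the complex of the two partners, the energies are electronic, at B3LYP-D3(BJ)/def2-SVP in the gas phase; how far a bond has come is measured by the share made of its change in Wiberg bond order from end to end of the path. This step's barrier is 14.4 kcal/mol and its reaction energy -70.6 kcal/mol. The saddle point in numbers: C1-C8 2.24 Å (bond order 0.25) and S4-C6 2.91 Å (bond order 0.19). On the mean the two forming bonds have come 18% of their way at the saddle point; the 205 steps of its class computed alike show a median of 18%, eight of ten between 16% and 20%: this step lies inside that span. Halved at the median of their reaction energies, -75.4 kcal/mol, these steps show a median of 17% at the saddle points of the more downhill half and of 19% in the other half: in this class the bonds have come less far at the saddle points of the more downhill steps; this step is of the less downhill half. From class to class: of the 87 classes computed alike, the third whose median reaction energies are the most downhill (-107.9 kcal/mol to -31.5 kcal/mol) has its classes' saddle points at a median of 27%, the middle third 39%, the third at the uphill end (-9.5 kcal/mol to +39.7 kcal/mol) 51%; this step's class, at -75.4 kcal/mol, is of the first third; for related steps textbooks know this direction, the more downhill the earlier the saddle point, as the Hammond postulate. On a next step of this step's class allow for 2 points to either side of the class's median: eight of ten or more of its steps lie within that; less far the more downhill that next step is. On the same geometries the more reliable ωB97M-V/def2-TZVP gives this step a reaction energy of -79.0 kcal/mol. At ωB97M-V/def2-TZVP the median reaction energy for this step's class would be about -83 kcal/mol in place of -75.4 kcal/mol.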